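`CC(C)[C:9](C)=[C:7]=O.[CH2:5]=[O:6]`

Notes to self: read the structures before anything else. On C9 sit a methyl group and an isopropyl group, and C5 carries two hydrogens: `CC(C)[C:9](C)=[C:7]=O.[CH2:5]=[O:6]>>CC(C)[C@@:9]1(C)[C:7](=O)[O:6][CH2:5]1`. The step drawn here, read from left to right, is a [2+2] cycloaddition of a ketene with a carbonyl compound to a beta-lactone.

The molecule `C[C:9](=[C:7]=O)C(C)C` is the ketene. C7 stands in the middle of two double bonds, one to C9 and one to an unlabelled oxygen, and it carries no further substituent. C9 is the substituted end of that unit. Its isopropyl group is attached through a carbon that holds one hydrogen and two methyl groups. The partner `[CH2:5]=[O:6]` is formaldehyde: C5 is doubly bonded to O6, and hydrogens are the only other atoms on C5. O6 carries nothing else.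

Two bonds form, each joining an atom of the ketene to an atom of formaldehyde. The labels fix the pairing: the substituted end C9 goes to the carbon of formaldehyde, and the central carbon C7 goes to its oxygen. So C9-C5 is a new carbon-carbon bond, and C7-O6 is a new carbon-oxygen bond. C9-C7 drops to a single bond, and C5-O6 drops to a single bond. The unlabelled oxygen stays doubly bonded to C7 as drawn, and the methyl and isopropyl groups stay on C9. All atoms of both molecules end up in one molecule.

What is new in `CC(C)[C@:9]1(C)[CH2:5][O:6][C:7]1=O` is a ring of four atoms: C9, C7, O6 and C5. C9 now has four carbon neighbours and is drawn as a stereocentre. C7 is now the ester carbon of the ring, bearing O6 and its carbonyl oxygen. C5 is a ring methylene between C9 and O6.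

Both barriers count from the separated molecules, at B3LYP-D3(BJ)/def2-SVP, with geometries and harmonic frequencies of that level, as ideal gases at 298.15 K and 1 atm each; in this class two molecules meet at the saddle point. Added here are the changes in zero-point energy and thermal enthalpy and the entropy term, which is minus the temperature times the change in entropy. This reaction's barrier: 20.8 kcal/mol in electronic energy, 35.0 kcal/mol in free energy; the correction is +14.2 kcal/mol. The entropy term alone comes to +13.2 kcal/mol: at the saddle point two molecules move as one unit, and free motion has turned into vibration. 380 reactions of the class are counted: their median correction is +14.2 kcal/mol, and four of five run from +13.6 kcal/mol to +15.1 kcal/mol; here it lies inside that range. For a further reaction of the class: its electronic barrier plus 14.2 kcal/mol, margin 0.9 kcal/mol: enough in at least four of five counted reactions. 20.8 kcal/mol plus 14.2 kcal/mol makes 35.0 kcal/mol; computed: 35.0 kcal/mol; the gap, 0.0 kcal/mol, lies inside the margin.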